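How high a barrier does this radical have to climb, and how long is the new bond at the top?

Start with the drawing: `N(=N\c1ncccc1)/c1ccc([c:1]c1OC[CH:4]=[CH2:5])N(C)C>>CN(C)c1[c:1]2c(OC[CH:4][CH2:5]2)c(/N=N/c2ncccc2)cc1`. C1 is the radical carbon of the benzene ring. One ring neighbour of C1 bears the dimethylamino group. The other bears the oxygen of the allyloxy chain, and that chain carries the double bond between C4 and C5, with C5 as its terminal carbon. Further round the ring sits the azo group with its pyridyl ring.

The step is a closure of a six-membered ring by an aryl radical onto an allyl group. C5-C1 forms, and C5-C4 turns into a single bond. In the product the unpaired electron sits on C4.

One would expect the aryl radical to be very reactive and the closure to be strongly exothermic. That should make the transition state early, with a long forming bond. The forecaster reasoned that the electronic barrier at a terminal carbon should be small. It thought the short tether would make the approach of C5 to C1 awkward. It expected freezing the rotations of the allyl chain to add to the free energy barrier.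

A neural network potential named OrbMol v2 gave energies and geometries. Gas-phase free energy (1 atm, 298 K, low modes treated after Grimme) is meant, measured from the path's first minimum.

How far apart are the atoms of the new bond? The computed structure has a C5-C1 separation of 2.28 Å at the saddle, and then C5-C1 at 1.51 Å at the path's product end. The blind forecast of 2.28 Å for C5-C1 in the transition structure was right to the printed digit. The alkene bond shows C5-C4 measuring 1.32 Å at the path's reactant end, C5-C4 at 1.35 Å at the saddle and C5-C4 at 1.49 Å in the path's last minimum.

Now the height of the climb. The step needs a barrier of 10.3 kcal/mol. The blind forecast of 9.0 kcal/mol for the barrier turned out 1.3 kcal/mol too low. As for where the step lands, the calculation gives a reaction energy of -30.7 kcal/mol from start to end of the path. The path was traced from a single initial conformer. The potential was trained to match ωB97M-V in def2-TZVPD.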